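`C[C:9]#[C:8]C.C[Si](C)(C)C[S:5][OH:1]`

Each of C8 and C9 in the alkyne `C[C:9]#[C:8]C` carries one methyl group beside the triple bond that joins them. In the partner, `C[Si](C)(C)C[S:5][OH:1]`, S5 is bonded to O1, which bears H1, and to a methylene carbon that carries a trimethylsilyl group. The product side holds `C[Si](C)(C)C[S@:5](/[C:8](C)=[CH:9]/C)=[O:1]`. As drawn, from left to right, this step is a syn addition of a sulfenic acid to an alkyne over five centres, giving the vinyl sulfoxide.

On the product side, H1 has left O1 and passes to C9: C9-H1 is a new bond and O1-H1 is gone. The other new bond, C8-S5, ties the alkyne carbon C8 to sulfur. C9-C8 is drawn as a triple bond on the left and as a double bond on the right, where C8 bears S5 and a methyl group and C9 bears the former H1 and a methyl group. The two methyl groups stand on one side of that double bond, and S5 and H1 on the other. S5 has two neighbours in the acid and three in the product: the methylene carbon, C8 and O1. The sulfur-oxygen bond is drawn single on the left and double on the right. In the product, S5 is a stereocentre, drawn with one defined configuration.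

By reaction energy is meant the difference between the separate, relaxed molecules of the two sides; one set of geometries, optimised at B3LYP-D3(BJ)/def2-SVP, serves both levels; all energies are electronic energies in the gas phase. This step's reaction energy is -25.5 kcal/mol at M06-2X/def2-TZVP and -28.9 kcal/mol at ωB97M-V/def2-TZVP; that is a shift of -3.4 kcal/mol. In this class, with 289 steps counted, the shift has a median of -2.9 kcal/mol, eight of ten from -3.4 kcal/mol to -2.6 kcal/mol; among those counted, this step lies at the lower end of that span. As to a further step of the class, take 2.9 kcal/mol off the value at M06-2X/def2-TZVP, and the result estimates its reaction energy at ωB97M-V/def2-TZVP; the margin is 0.5 kcal/mol, that span's farthest reach from its median; that margin is on the change of level alone. Applied to this step, the rule turns -25.5 kcal/mol into -28.4 kcal/mol (less 2.9 kcal/mol); at ωB97M-V/def2-TZVP the calculation gives -28.9 kcal/mol; the difference, 0.5 kcal/mol, is inside the margin.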